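At the reactant end of the path, before any bond has started to change, nothing yet joins the two partners, and the step as drawn reads `C[CH:5]=[N+:2]=[N-:3].FC(F)(F)[C:8]#[N:7]>>C[C@H:5]1[N:2]=[N:3][N:7]=[C:8]1C(F)(F)F`. As drawn, from left to right, this step is a 1,3-dipolar cycloaddition of a diazo compound to a nitrile.

What is the diazo partner? It is diazoethane, `C[CH:5]=[N+:2]=[N-:3]`, a chain of three heavy atoms, C5, N2 and N3, with a methyl group attached at its carbon end. C5 carries that methyl group and one hydrogen, and it is doubly bonded to N2. N2 carries a formal positive charge and N3, at the far end of the chain, a formal negative charge.

What is the nitrile partner? It is trifluoroacetonitrile, `FC(F)(F)[C:8]#[N:7]`. C8 is triply bonded to N7 and carries the trifluoromethyl group, whose carbon holds three fluorines. N7 is the end of the molecule and carries no group at all.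

Which new bonds join the partners? There are two. C5-C8 forms between the two carbons, each of which carries a group. N3-N7 forms between two nitrogens that carry none. Nothing leaves either partner, and the drawn structures mark no bond as broken.

What becomes of the bonds already present? C5-N2 drops to a single bond. C8-N7, a triple bond in the nitrile, is a double bond in the product. N2-N3 is drawn as a double bond at both ends of the step, and the two formal charges on N2 and N3 are absent from the product.

What does the product look like? It is `C[C@H:5]1[N:2]=[N:3][N:7]=[C:8]1C(F)(F)F`, one neutral ring of three nitrogens and two carbons, which reads C5, N2, N3, N7, C8 and back to C5. C5 is now a saturated stereocentre with its methyl group and its hydrogen. C8 keeps the trifluoromethyl group and its double bond to N7. The methyl and trifluoromethyl groups thus stand on neighbouring ring atoms, joined through the new C5-C8 bond.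

What lies between the two ends? A saddle point, at which the reacting atoms form a ring of five atoms.

How far a bond has come means the share that it has made of its change in Wiberg bond order between the path's two ends; energies are electronic, at B3LYP-D3(BJ)/def2-SVP, in the gas phase, counted from the complex of the two partners. The barrier comes to 9.2 kcal/mol, the reaction energy to -17.1 kcal/mol. The saddle point has C5-C8 at 2.04 Å (bond order 0.40) and N3-N7 at 2.42 Å (bond order 0.22). There the two forming bonds have come 31% of their way on the mean; in its class, 53 steps computed alike, the median is 33% and eight of ten lie between 28% and 37%: this step lies inside that span. These steps split at their median reaction energy, -10.0 kcal/mol: the more downhill half has its saddle points at a median of 31%, the other half at 36%: in this class the bonds have come less far at the saddle points of the more downhill steps; this step is of the more downhill half. The 154 classes computed alike, cut in three by their median reaction energies: in the most downhill third (-108.0 kcal/mol to -35.0 kcal/mol) the classes' saddle points lie at a median of 26%, in the middle third at 39%, in the third at the uphill end (-10.0 kcal/mol to +38.3 kcal/mol) at 51%; this step's class, at -10.0 kcal/mol, is of the last third; for related steps textbooks know this direction, the more downhill the earlier the saddle point, as the Hammond postulate. Of every 100 steps of this step's class 55 have the bond in C5-C8's place further along at the saddle point, 0 the one in N3-N7's place, and in 45 the two are level or no call can be made; for this step no call can be made. Eight of ten or more of the steps of this step's class keep within 5 points of its median; allow for as much on a next step of the class; less far the more downhill that next step is.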